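At the reactant end of the path, before any bond has started to change, what molecule stands there? It is `CCC(=O)C1=C(C(=O)OC)[C@@H]2C=C[C@H]1O2`, a single bicyclic molecule, and the labelled step reads `CCC(=O)[C:9]1=[C:8](C(=O)OC)[C@H:1]2O[C@@H:3]1[CH:5]=[CH:4]2>>CCC(=O)[C:9]#[C:8]C(=O)OC.o1[cH:1][cH:4][cH:5][cH:3]1`.

As drawn, from left to right, this step is a retro-Diels-Alder loss of an alkyne from a 7-oxanorbornadiene to a furan.

What does the skeleton look like? Six carbons form a ring, in the order C1, C8, C9, C3, C5, C4. An oxygen atom bridges C1 and C3. That bridge divides the skeleton into two five-membered rings that share the oxygen, C1 and C3: one runs through C4 and C5, the other through C8 and C9. The two carbon-carbon double bonds of the reactant are C9-C8 and C4-C5.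

What sits on the reacting atoms? C9 bears a propanoyl group, with its ketone carbonyl carbon bonded straight to C9 and an ethyl group beyond that carbonyl. C8 bears a methyl ester group, bonded through its carbonyl carbon. The two ends of the C9-C8 double bond therefore bear different carbonyl groups. C1 and C3, the bridgeheads, each bear one hydrogen and the bridging oxygen. C4 and C5 each bear one hydrogen and no other group. C1 is the neighbour of the ester-bearing C8, and C3 is the neighbour of the ketone-bearing C9.

Which bonds break? Two do, C1-C8 and C3-C9. Each is a carbon-carbon single bond from a bridgehead to a carbon of the substituted double bond. With both gone, the bicycle has come apart into two molecules.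

What does the first fragment become? C9 and C8 leave with their two carbonyl groups as `CCC(=O)[C:9]#[C:8]C(=O)OC`. The C9-C8 double bond rises to a triple bond, and the ketone and the ester stay in place on their carbons.

What does the second fragment become? The bridging oxygen stays bonded to C1 and to C3, and with C4 and C5 it closes the five-membered ring of `o1[cH:1][cH:4][cH:5][cH:3]1`. Here C1-C4 rises to a double bond, C5-C3 rises to a double bond, and C4-C5 drops to a single bond.

Two bonds break and four change their order in the same step, and the one bicycle leaves as two molecules.

A bond's progress is the share made of its change in Wiberg bond order from end to end of the path; the energies, electronic, in the gas phase, at B3LYP-D3(BJ)/def2-SVP, count from the minimum at the reactant end of the path. The barrier comes to 33.6 kcal/mol, the reaction energy to +15.5 kcal/mol. The saddle point has C1-C8 at 1.98 Å (bond order 0.47) and C3-C9 at 2.40 Å (bond order 0.26). There the two breaking bonds have come 62% of their way on the mean; in its class, 90 steps computed alike, the median is 60% and eight of ten lie between 59% and 62%: this step lies at the upper edge of that span. Cut in two at their median reaction energy, +11.2 kcal/mol, these steps part so: the less uphill half has its saddle points at a median of 60%, the other half at 61%: in this class the two halves do not part clearly; this step is of the more uphill half. Three classes computed alike, in the order of their median reaction energies, each with that median and with the median of how far the bonds have come at its saddle points: a Diels-Alder reaction with an alkyne as the dienophile, 78 steps: -54.9 kcal/mol, 29%; a [2+2] cycloaddition of a ketene with a carbonyl compound to a beta-lactone, 342 steps: -30.7 kcal/mol, 34%; this step's class, 90 steps: +11.2 kcal/mol, 60%.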